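In `CC(C)C[C@H:9]([CH3:4])[N+:8](C)(C)[O-:7]` the positively charged N8 carries two methyl groups and the negatively charged O7, and it is bonded to C9. C9 also bears a hydrogen, an isobutyl group and the methyl carbon C4, which holds H4. The drawing links O7 through N8, C9 and C4 to H4. The products as drawn are `[CH2:4]=[CH:9]CC(C)C` and `C[N:8](C)[OH:7]`. In the step, H4-O7 forms, H4-C4 breaks, C9-N8 breaks and C4-C9 rises to a double bond. The step drawn here, read from left to right, is a Cope elimination.

The saddle point and the minima on both sides were optimised at B3LYP-D3(BJ)/def2-SVP; the other two levels in this discussion are single points on those geometries. How high is the barrier of this step, and how far does that number differ from level to level? What energy separates the two sides once the products stand apart, each relaxed? Barriers are counted from the reactant at its lowest located minimum; unless something else is named they are given in electronic energy, in the gas phase, at B3LYP-D3(BJ)/def2-SVP.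

Two other levels stand beside the one that supplied the geometries. For the first of them, going from B3LYP-D3(BJ)/def2-SVP to M06-2X/def2-TZVP//B3LYP-D3(BJ)/def2-SVP, in electronic energy in the gas phase, raises the barrier, counted from the reactant at its lowest located minimum, by 9.7 kcal/mol. For the second, going from B3LYP-D3(BJ)/def2-SVP to ωB97X-D/def2-SVP//B3LYP-D3(BJ)/def2-SVP, in electronic energy in the gas phase, raises the barrier, counted from the reactant at its lowest located minimum, by 4.6 kcal/mol.

With the two shifts stated, the barriers themselves come next. On the geometries optimised at B3LYP-D3(BJ)/def2-SVP, the saddle point's and those of the minima on both sides, the barrier in electronic energy above the reactant at its lowest located minimum in the gas phase comes to 17.5 kcal/mol at B3LYP-D3(BJ)/def2-SVP, 27.2 kcal/mol at M06-2X/def2-TZVP and 22.1 kcal/mol at ωB97X-D/def2-SVP. These figures concern this one saddle point and its neighbouring minima; they carry no ranking of the levels.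

The remaining question concerns the two ends of the step, the reactant on one side and the two separate products on the other. The calculation arrives at a 6.3 kcal/mol reaction energy in electronic energy between the separate, relaxed molecules of the two sides at B3LYP-D3(BJ)/def2-SVP in the gas phase. Next in the same order stands a 7.2 kcal/mol reaction energy in electronic energy between the separate, relaxed molecules of the two sides at M06-2X/def2-TZVP//B3LYP-D3(BJ)/def2-SVP in the gas phase. The remaining level yields an 8.0 kcal/mol reaction energy in electronic energy between the separate, relaxed molecules of the two sides at ωB97X-D/def2-SVP//B3LYP-D3(BJ)/def2-SVP in the gas phase.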